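`C[S@:6](=[N:2]C(=O)c1ccco1)[CH:7]1CCC[CH2:3]1`

The bonds to be made and broken are H3-N2, H3-C3 and C7-S6, with their heavy atoms labelled in the reaction `C[S@:6](=[N:2]C(=O)c1ccco1)[CH:7]1CCC[CH2:3]1>>C[S:6][NH:2]C(=O)c1ccco1.C1C[CH:7]=[CH:3]C1`. The step drawn here, read from left to right, is a syn elimination of a sulfilimine over five centres, the nitrogen taking the beta hydrogen, giving an alkene and a sulfenamide. The reactant is one neutral molecule, drawn with a stereocentre at sulfur. S6 carries three groups: a methyl group, a cyclopentyl group attached through C7, and N2, which is joined to sulfur by a drawn double bond. N2 has no hydrogen in the reactant; its other neighbour is a carbonyl carbon, and that carbonyl group stands on the furan ring at the carbon next to the ring oxygen. The five-membered carbocycle consists of C7, C3 and three methylene groups. C7 bears S6 and one hydrogen. C3, directly bonded to C7, is a methylene carbon, and H3 is one of its two hydrogens. The chain N2, S6, C7, C3, H3 links the five reacting atoms in that order. In this step H3-C3 breaks, H3-N2 forms, C7-S6 breaks, and C3-C7 rises to a double bond. Two molecules result. One is cyclopentene `[CH:3]1=[CH:7]CCC1`, whose new double bond joins C3 and C7, each of which now bears one hydrogen. The other is the sulfenamide `C[S:6][NH:2]C(=O)c1ccco1`, with a new N-H bond: N2 now bears the former H3, the carbonyl carbon and S6, all by single bonds, and S6 bears the methyl group and N2. Both barriers count from the reactant at its lowest located minimum, at B3LYP-D3(BJ)/def2-SVP, with geometries and harmonic frequencies of that level, as an ideal gas at 298.15 K and 1 atm; in this class one molecule passes through the saddle point. Zero-point energy, thermal enthalpy and entropy all change on the way up; the first two changes, and minus the temperature times the third, make the electronic barrier a free energy of activation. In free energy the barrier of this step reads 17.2 kcal/mol, in electronic energy 20.8 kcal/mol: they differ by the correction, -3.6 kcal/mol. 95 steps of the class are counted: their median correction is -3.6 kcal/mol, and four of five run from -4.2 kcal/mol to -3.1 kcal/mol; this step's correction lies inside that range. The electronic barrier of a further step, lowered by 3.6 kcal/mol, estimates the barrier in free energy; the margin, 0.6 kcal/mol, was enough for at least four in five counted steps. Here: 17.2 kcal/mol with the median correction, 17.2 kcal/mol by the calculation: 0.0 kcal/mol apart, inside the margin. With the geometries unchanged, a better level, ωB97M-V/def2-TZVP, gives this step an electronic barrier of 32.4 kcal/mol.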